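We start from the drawing, `CC[C:8]([CH:6]=[CH2:2])=[CH2:1].N#C[C:4](C#N)=[CH2:3]>>CC[C:8]1=[CH:6][CH2:2][C:4](C#N)(C#N)[CH2:3][CH2:1]1`, and read off what sits on the reacting atoms. C8 carries the ethyl group and is bonded to both C6 and C1. C4 carries both cyano groups and is double-bonded to C3. C1, C2 and C3 are methylene ends, and C6 bears one hydrogen. The diene therefore runs C1, C8, C6, C2, with the ethyl group on one of its inner carbons.

Now we cross the arrow. C2-C4 forms and C1-C3 forms, so two new bonds close a ring of six carbons in the product. C6-C8 rises to a double bond. C2-C6 drops to a single bond, C8-C1 drops to a single bond and C4-C3 drops to a single bond. The ethyl group stays on C8, and both cyano groups stay on C4.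

As drawn, from left to right, this step is a Diels-Alder reaction.

Let us turn to the calculation. The saddle point, where the reacting atoms form a ring of six atoms, and the minima on both sides were optimised at B3LYP-D3(BJ)/def2-SVP. Each other level we name is a single point on those geometries. Three questions go on the board. How high is the barrier at the level of the geometry? What do the other levels give for this saddle point? And how far, and which way, does each of them stand from the first number?

Energies are given in electronic energy at B3LYP-D3(BJ)/def2-SVP in the gas phase and a barrier is counted from the separated molecules, unless something else is named. The calculation starts us off with a 4.4 kcal/mol barrier at B3LYP-D3(BJ)/def2-SVP in the gas phase, in electronic energy, above the separated molecules. The first single point gives a 2.5 kcal/mol barrier at PBE0-D3(BJ)/def2-SVP//B3LYP-D3(BJ)/def2-SVP in the gas phase, in electronic energy, above the separated molecules. Beside it we write an 8.1 kcal/mol barrier at ωB97X-D/def2-SVP//B3LYP-D3(BJ)/def2-SVP in the gas phase, in electronic energy, above the separated molecules. The remaining entry on the board is a 9.4 kcal/mol barrier at ωB97X-D/6-311+G(d,p)//B3LYP-D3(BJ)/def2-SVP in the gas phase, in electronic energy, above the separated molecules.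

What about the two ends of the step? Between reactants and product, the calculation has a -46.3 kcal/mol reaction energy at B3LYP-D3(BJ)/def2-SVP in the gas phase, in electronic energy, between the separate, relaxed molecules of the two sides. The next line reads as a -56.8 kcal/mol reaction energy at PBE0-D3(BJ)/def2-SVP//B3LYP-D3(BJ)/def2-SVP in the gas phase, in electronic energy, between the separate, relaxed molecules of the two sides. Under it we put a -54.5 kcal/mol reaction energy at ωB97X-D/def2-SVP//B3LYP-D3(BJ)/def2-SVP in the gas phase, in electronic energy, between the separate, relaxed molecules of the two sides. The list closes with a -50.0 kcal/mol reaction energy at ωB97X-D/6-311+G(d,p)//B3LYP-D3(BJ)/def2-SVP in the gas phase, in electronic energy, between the separate, relaxed molecules of the two sides.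

Back to the saddle point, and to our third question, with the levels in the same order. For the first of them, in electronic energy in the gas phase, the change from B3LYP-D3(BJ)/def2-SVP to PBE0-D3(BJ)/def2-SVP//B3LYP-D3(BJ)/def2-SVP lowers the barrier, counted from the separated molecules, by 1.9 kcal/mol. Next, in electronic energy in the gas phase, the change from B3LYP-D3(BJ)/def2-SVP to ωB97X-D/def2-SVP//B3LYP-D3(BJ)/def2-SVP raises the barrier, counted from the separated molecules, by 3.7 kcal/mol. And for the remaining level, in electronic energy in the gas phase, the change from B3LYP-D3(BJ)/def2-SVP to ωB97X-D/6-311+G(d,p)//B3LYP-D3(BJ)/def2-SVP raises the barrier, counted from the separated molecules, by 5.0 kcal/mol.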